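`Clc1ccc([NH2+:8][BH3-:1])cc1.FC[CH:5]=[O:6]`

Two bonds have to be made here, H8-O6 and H1-C5, and two have to be broken, H8-N8 and B1-H1, and this is the step we have on the board: `Clc1ccc([NH2+:8][BH3-:1])cc1.FC[CH:5]=[O:6]>>Clc1ccc([NH:8][BH2:1])cc1.FC[CH2:5][OH:6]`. The step drawn here, read from left to right, is a transfer of two hydrogens from an amine borane to a carbonyl group.

Let us read the left side with care. N8 carries the chlorophenyl ring, B1, H8 and one other hydrogen, and we draw a formal plus charge on it. B1 carries N8, H1 and two other hydrogens, and we draw a formal minus charge on it. The chlorine stands para to N8 on the six-membered ring. In the other partner, C5 carries one hydrogen and the fluoromethyl group and is double bonded to O6.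

Now the right side. H8 has gone from N8 to O6, and H1 has gone from B1 to C5. C5 now carries two hydrogens, the fluoromethyl group and O6, so C5-O6 drops to a single bond. O6 carries the former H8 and C5. N8 keeps its ring, B1 and one hydrogen, and B1 keeps its two other hydrogens. The formal charges on N8 and B1 are gone. B1 and N8 are joined on both sides, and none of the drawn changes touches the ring or the chlorine.

We walk along the path from the reactant end, and energies are given in electronic energy at B3LYP-D3(BJ)/def2-SVP in the gas phase and a barrier is counted from the complex of the two partners, unless something else is named. Here the charges are IAO charges and the bond orders are of Wiberg's kind, in the IAO basis. The atoms to look at are H8 and H1, each with its old and its new partner. The point at 25% of the stretch of the path in which the bonds change has an electronic energy at B3LYP-D3(BJ)/def2-SVP in the gas phase of 6.1 kcal/mol above the complex of the two partners, with 1.58 Å for H8-O6 (bond order 0.14), 1.65 Å for H1-C5 (0.20), 1.06 Å for H8-N8 (0.74), 1.26 Å for B1-H1 (0.74).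

Where does the transition state lie? The transition state lies at 37% of the stretch of the path in which the bonds change. What do the four drawn bonds look like at that point? The point at 37% of the stretch of the path in which the bonds change has an electronic energy at B3LYP-D3(BJ)/def2-SVP in the gas phase of 7.2 kcal/mol above the complex of the two partners, with 1.42 Å for H8-O6 (bond order 0.25), 1.41 Å for H1-C5 (0.40), 1.12 Å for H8-N8 (0.63), 1.35 Å for B1-H1 (0.54).

How high is the barrier? The calculation gives a barrier of 7.2 kcal/mol above the complex of the two partners, in electronic energy at B3LYP-D3(BJ)/def2-SVP in the gas phase. Beside it stands a barrier of 11.9 kcal/mol above the complex of the two partners, in electronic energy at ωB97M-V/def2-TZVP//B3LYP-D3(BJ)/def2-SVP in the gas phase.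

How far have the bond changes come at the transition state? Judged by how far the bond changes have come at the transition state, 34% on average (under 40% early, over 60% late), the transition state is early; the per cent of the stretch says where it lies on the way, which is another measure. The path has a single stage.

We turn to O6 and C5, the atoms that carry H8 and H1 on the right side. The point at 97% of the stretch of the path in which the bonds change has an electronic energy at B3LYP-D3(BJ)/def2-SVP in the gas phase of 15.8 kcal/mol below the complex of the two partners, with 0.97 Å for H8-O6 (bond order 0.80), 1.11 Å for H1-C5 (0.91), 1.94 Å for H8-N8 (0.07), 2.13 Å for B1-H1 (0.04). The point at 97% of that stretch is not the path's end: its energy stands 6.0 kcal/mol above the minimum at the product end of the path. The calculation finds a -21.8 kcal/mol reaction energy between the minima at the two ends of the path, in electronic energy at B3LYP-D3(BJ)/def2-SVP in the gas phase.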